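Both reactions join a nitrone to the same lactone, `O=C1[CH:6]=[CH:4]CO1`, and they differ in one group. In `[CH2:3]=[N+:1]([O-:2])CC(=O)OC` the nitrogen N1 carries a (methoxycarbonyl)methyl group; in `[CH2:3]=[N+:1]([O-:2])c1ccccc1` it carries a phenyl group. N1 is the middle atom of the dipole, bonded to O2 and to C3, so the varied group sits next to both nitrone atoms that gain a bond. The lactone offers C4 and C6, the two carbons of its double bond; C6 is bonded to the carbonyl carbon, and C4 to the ring methylene. The drawn reaction for the (methoxycarbonyl)methyl member is `COC(=O)C[N+:1](=[CH2:3])[O-:2].O=C1OC[CH:4]=[CH:6]1>>COC(=O)C[N:1]1[CH2:3][C@@H:4]2COC(=O)[C@@H:6]2[O:2]1`. C3-C4 forms and O2-C6 forms, and a five-membered ring closes that holds N1, C3, C4, C6 and O2.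

From the structures, the forecaster reasoned that the difference between the members would be electronic. It reasoned that the phenyl ring would stabilize the reactant dipole by conjugation, and that this delocalization would be partly disrupted as N1 pyramidalized. Bending the phenyl nitrone toward the lactone should also cost extra. The saturated carbon on N1 of the other member could not conjugate, and the forecaster judged that its ester would pull density only weakly through that tether. The forecaster concluded that the (methoxycarbonyl)methyl member would have the lower barrier, and it guessed a size for the gap.

Now the energies. Energies are given in electronic energy at ωB97M-V/def2-TZVP//B3LYP-D3(BJ)/def2-SVP in the gas phase, unless something else is named, and a barrier is counted from the separated molecules. The blind forecast that the (methoxycarbonyl)methyl member would have the lower barrier does not hold: the barrier in electronic energy above the separated molecules at ωB97M-V/def2-TZVP//B3LYP-D3(BJ)/def2-SVP in the gas phase for the phenyl member, 8.7 kcal/mol, is lower than that for the (methoxycarbonyl)methyl member, 11.5 kcal/mol. On the margin, the blind forecast of 2.5 kcal/mol for the gap by which the (methoxycarbonyl)methyl member would lie below the other, both barriers taken in electronic energy above the separated molecules at ωB97M-V/def2-TZVP//B3LYP-D3(BJ)/def2-SVP in the gas phase, came out 5.3 kcal/mol too large. Member against member, the barrier in electronic energy above the separated molecules at ωB97M-V/def2-TZVP//B3LYP-D3(BJ)/def2-SVP in the gas phase of the (methoxycarbonyl)methyl member lies 2.8 kcal/mol above that of the phenyl member.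

The transition states come next. In each, the reacting atoms form a ring of five atoms, in the endo arrangement. The group on N1 stands next to C3, and the bond to ask about now is C3-C4. C3-C4 at the transition state of the phenyl member, 2.08 Å, is longer than that bond at the transition state of the (methoxycarbonyl)methyl member, 2.03 Å. The other neighbour of N1 is O2, the atom that closes O2-C6. The optimised phenyl structure has lengths of 2.08 Å for C3-C4 and 2.22 Å for O2-C6 at the transition state of the phenyl member. The optimised (methoxycarbonyl)methyl structure has lengths of 2.03 Å for C3-C4 and 2.21 Å for O2-C6 at the transition state of the (methoxycarbonyl)methyl member. For how far each bond has come, the bond orders are of Wiberg's kind, in the IAO basis, at B3LYP-D3(BJ)/def2-SVP. The two members are about the same in the O2-C6 distance, the share of its change in bond order that C3-C4 has made and the share of its change in bond order that O2-C6 has made, all at the transition state. The transition state is early in both members.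

On the way to the product, C3-N1 and C4-C6 each drop to a single bond. At the end of the step, the reaction energy in electronic energy between the separate, relaxed molecules of the two sides at ωB97M-V/def2-TZVP//B3LYP-D3(BJ)/def2-SVP in the gas phase for the (methoxycarbonyl)methyl member, -30.6 kcal/mol, is higher than that for the phenyl member, -33.6 kcal/mol. The level used for the geometries has its own barriers: the barrier in electronic energy above the separated molecules at B3LYP-D3(BJ)/def2-SVP in the gas phase for the phenyl member, 1.4 kcal/mol, is lower than that for the (methoxycarbonyl)methyl member, 3.4 kcal/mol.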